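`CC(C)C[C:3]#[C:8][C@H:1](C)[O:2][S:6]C`

A: Five atoms make up the ring at the saddle point: C3, C8, C1, O2 and S6. They belong to this step: `CC(C)C[C:3]#[C:8][C@H:1](C)[O:2][S:6]C>>CC(C)C[C:3]([S@:6](C)=[O:2])=[C:8]=[CH:1]C`.

B: Take the left side. What is bonded to what?

A: S6 carries a methyl group and is bonded to O2, and O2 is bonded to C1. C1 bears a methyl group and a hydrogen and is joined to C8. C8 is triply bonded to C3, and C3 carries a branched alkyl chain.

B: And the right side?

A: S6 has kept O2 and its methyl group and is now bonded to C3 as well. C3-S6 forms and C1-O2 breaks. C3-C8 drops to a double bond, C8-C1 rises to a double bond, and O2-S6 rises to a double bond. C3, C8 and C1 now form a chain of two double bonds.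

The step drawn here, read from left to right, is a [2,3]-sigmatropic rearrangement of a propargylic sulfenate to an allenyl sulfoxide.

B: Where do the structures come from?

A: The saddle point and the minima on both sides were optimised at B3LYP-D3(BJ)/def2-SVP. Every other level here is a single point on those structures.

B: Then the questions are open. How high is the barrier at each level, what is the reaction energy, and how large is each shift against the level of the structures?

A: Start with the level of the structures. The setting, unless another is named: electronic energy, B3LYP-D3(BJ)/def2-SVP, the gas phase, with a barrier measured from the reactant at its lowest located minimum. For this step the calculation finds a barrier that comes to 21.8 kcal/mol above the reactant at its lowest located minimum, in electronic energy at B3LYP-D3(BJ)/def2-SVP in the gas phase.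

B: And the reaction energy?

A: Beside that barrier stands a reaction energy of 7.1 kcal/mol between the reactant and the product, each at its lowest located minimum, in electronic energy at B3LYP-D3(BJ)/def2-SVP in the gas phase.

B: What does B3LYP-D3(BJ)/6-31G(d) give on these structures?

A: That single point comes to a barrier that comes to 20.1 kcal/mol above the reactant at its lowest located minimum, in electronic energy at B3LYP-D3(BJ)/6-31G(d)//B3LYP-D3(BJ)/def2-SVP in the gas phase. Its partner is a reaction energy of 4.5 kcal/mol between the reactant and the product, each at its lowest located minimum, in electronic energy at B3LYP-D3(BJ)/6-31G(d)//B3LYP-D3(BJ)/def2-SVP in the gas phase. Set against B3LYP-D3(BJ)/def2-SVP, B3LYP-D3(BJ)/6-31G(d)//B3LYP-D3(BJ)/def2-SVP lowers the barrier, counted from the reactant at its lowest located minimum, by 1.7 kcal/mol; both barriers are in electronic energy in the gas phase.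

B: Now the other name, ωB97X-D/6-311+G(d,p). What are its values?

A: The calculation has a barrier that comes to 26.0 kcal/mol above the reactant at its lowest located minimum, in electronic energy at ωB97X-D/6-311+G(d,p)//B3LYP-D3(BJ)/def2-SVP in the gas phase. With it goes a reaction energy of 6.6 kcal/mol between the reactant and the product, each at its lowest located minimum, in electronic energy at ωB97X-D/6-311+G(d,p)//B3LYP-D3(BJ)/def2-SVP in the gas phase. Set against B3LYP-D3(BJ)/def2-SVP, ωB97X-D/6-311+G(d,p)//B3LYP-D3(BJ)/def2-SVP raises the barrier, counted from the reactant at its lowest located minimum, by 4.2 kcal/mol; both barriers are in electronic energy in the gas phase.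

B: And ωB97X-D/def2-TZVP, the remaining basis set?

A: This single point yields a barrier that comes to 22.6 kcal/mol above the reactant at its lowest located minimum, in electronic energy at ωB97X-D/def2-TZVP//B3LYP-D3(BJ)/def2-SVP in the gas phase. Alongside it stands a reaction energy of -1.7 kcal/mol between the reactant and the product, each at its lowest located minimum, in electronic energy at ωB97X-D/def2-TZVP//B3LYP-D3(BJ)/def2-SVP in the gas phase. Set against B3LYP-D3(BJ)/def2-SVP, ωB97X-D/def2-TZVP//B3LYP-D3(BJ)/def2-SVP moves the barrier, counted from the reactant at its lowest located minimum, by 0.8 kcal/mol: the two values count as about the same; both barriers are in electronic energy in the gas phase.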